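Question: follow this reaction along its path, from the reactants to the product, and say where the transition state lies and in what order the bonds change.

At the reactant end of the path stand the two molecules on the left of `C1CO[B:4]([CH2:2][C:1]#[C:5]C2CC2)O1.FC[CH:8]=[O:3]>>FC[C@@H:8]([C:5](C1CC1)=[C:1]=[CH2:2])[O:3][B:4]1OCCO1`. In the boron compound, B4 belongs to a five-membered ring with two oxygens and two carbons, and it also carries the methylene carbon C2. C2 is joined to C1, C1 is triply bonded to C5, and C5 bears a cyclopropyl ring. In the aldehyde, the carbonyl carbon C8 is double-bonded to O3 and carries a fluoromethyl group. Reading the right side against the left, two bonds form, C5-C8 and B4-O3, and one breaks, C2-B4. C1-C2 rises to a double bond, O3-C8 drops to a single bond, and C5-C1, drawn triple on the left, is drawn double on the right. The step drawn here, read from left to right, is a propargylboration of an aldehyde, in which the far end of the triple bond takes the carbonyl carbon over a ring of six. The atoms of that ring are C5, C8, O3, B4, C2 and C1.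

For the numbers that come, here the level is B3LYP-D3(BJ)/def2-SVP in the gas phase, energies are told in electronic energy and a barrier is measured from the complex of the two partners, save where something else is named. For the bonds, by bond order is meant the Wiberg bond order in the IAO basis, by charge the IAO charge.

Three distances carry the account: C5-C8, B4-O3 and C2-B4. In the calculation, once 26% of the stretch of the path in which the bonds change lies behind, the electronic energy at B3LYP-D3(BJ)/def2-SVP in the gas phase has come to 6.8 kcal/mol above the complex of the two partners; C5-C8 measures 2.75 Å (bond order 0.06), B4-O3 measures 1.78 Å (0.44), C2-B4 measures 1.63 Å (0.85).

Where does the transition state lie? The transition state comes at 58% of the stretch of the path in which the bonds change. What do C5-C8, B4-O3 and C2-B4 look like at that saddle point? Once 58% of the stretch of the path in which the bonds change lies behind, the electronic energy at B3LYP-D3(BJ)/def2-SVP in the gas phase has come to 10.3 kcal/mol above the complex of the two partners; C5-C8 measures 2.20 Å (bond order 0.31), B4-O3 measures 1.53 Å (0.71), C2-B4 measures 1.74 Å (0.66). The climb to it is computed as a 10.3 kcal/mol barrier at B3LYP-D3(BJ)/def2-SVP in the gas phase, in electronic energy, above the complex of the two partners. Beside it stands a 13.0 kcal/mol barrier at ωB97M-V/def2-TZVP//B3LYP-D3(BJ)/def2-SVP in the gas phase, in electronic energy, above the complex of the two partners. How far have the bond changes come there on average? Judged by how far the bond changes have come at the transition state, 42% on average (under 40% early, over 60% late), the transition state is central; the per cent of the stretch says where it lies on the way, which is another measure. Which has come further at the transition state, B4-O3 or C5-C8? At the transition state, B4-O3 is further along than C5-C8. And how does B4-O3 stand against the breaking bond C2-B4? B4-O3 is further along than C2-B4 at the transition state.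

The path runs in one stage. Within it, do the bonds change together or one after the other? Along the path C5-C8 lags behind B4-O3, and along the path C2-B4 lags behind B4-O3. Where does each bond reach the midpoint of its change? B4-O3 reaches half of its change at 41% of the stretch of the path in which the bonds change, C5-C8 reaches half of its change at 66% of that stretch, and C2-B4 reaches half of its change at 70% of that stretch.

The bond to look at next is C2-B4, with C5-C8 and B4-O3 beside it. The calculation has it that once 99% of the stretch of the path in which the bonds change lies behind, the electronic energy at B3LYP-D3(BJ)/def2-SVP in the gas phase has come to 18.4 kcal/mol below the complex of the two partners; C5-C8 measures 1.56 Å (bond order 0.92), B4-O3 measures 1.37 Å (1.08), C2-B4 measures 2.43 Å (0.09). The path goes on beyond the point at 99% of that stretch: the energy there is still 16.0 kcal/mol above the minimum at the product end of the path. For the whole step the calculation gives a -34.4 kcal/mol reaction energy at B3LYP-D3(BJ)/def2-SVP in the gas phase, in electronic energy, between the minima at the two ends of the path.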